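`F/[CH:9]=[CH:6]/[CH:2]=[CH2:1].CN(C)C(=O)[CH:7]=[CH2:5]`

Let us start with what is on the board. The diene is `[CH2:1]=[CH:2]/[CH:6]=[CH:9]/F`, four carbons in a row. C1 is a bare methylene end, C2 and C6 are the two inner carbons, and C9 at the other end carries the fluorine. The alkene partner brings two carbons of its own. C5 is again a methylene end, and C7 carries a carbonyl group. So both partners have one bare end and one end with a substituent on it.

The whole change, written for one member, is `F/[CH:9]=[CH:6]/[CH:2]=[CH2:1].CN(C)C(=O)[CH:7]=[CH2:5]>>CN(C)C(=O)[C@@H:7]1[C@@H:9](F)[CH:6]=[CH:2][CH2:1][CH2:5]1`. Two bonds form, C1-C5 and C9-C7. The bare ends meet each other and the substituted ends meet each other, so the fluorine and the carbonyl group end up on neighbouring ring carbons. The reacting atoms form a ring of six atoms at the transition state. Within that ring, C2-C6 rises to a double bond, while C1-C2, C6-C9 and C5-C7 each drop to a single bond. The product of this member is `CN(C)C(=O)[C@H]1CCC=C[C@@H]1F`, and the double bond now sits next to the carbon with the fluorine. The reacting atoms carry the same numbers in every member, and we keep them.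

All four members share this diene and this ring closure. What varies is the group on C7. In `[CH2:5]=[CH:7]C(=O)N(C)C` it is the dimethylcarbamoyl group, in `[CH2:5]=[CH:7]C(N)=O` the carbamoyl group, in `[CH2:5]=[CH:7]C(=O)NC` the methylcarbamoyl group, and in `[CH2:5]=[CH:7]C=O` the formyl group. In every member the atom bound to C7 is a carbonyl carbon, so the variation begins one atom out from a reacting carbon. We can sort the members into two groups by what stands on that carbonyl carbon. Three of them have a nitrogen there, and those three differ in how many methyl groups the nitrogen carries: two, none and one, in the order we have written them. The formyl member has a hydrogen there. Any methyl group stands three bonds from C7, and C1 and C5 carry no group in any member.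

So how high is the climb, and what does the group on C7 do to it? What would one expect from the structures alone? The forecaster reasoned that the barrier would depend almost entirely on how strongly the carbonyl group pulled electron density from the alkene. It reasoned that a more electron-poor alkene would have a lower empty orbital and would mix better with the diene. The forecaster expected that the formyl group would be the strongest acceptor because only a hydrogen would stand beside its carbonyl carbon. It thought that the nitrogen lone pair of every amide group would push into the carbonyl and would blunt its pull. The forecaster argued that methyl groups on nitrogen would make it a somewhat better donor. Two methyl groups might twist the dimethylcarbamoyl group slightly out of conjugation as well. The forecaster expected that the barrier would climb from the formyl member through the carbamoyl member and the methylcarbamoyl member to the dimethylcarbamoyl member.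

Now to the calculation. For what follows, unless something else is named, an energy here is an electronic energy at ωB97M-V/def2-TZVP on geometries from B3LYP-D3(BJ)/def2-SVP in the gas phase, and a barrier is counted from the separated molecules. The blind forecast that the barriers would rise in the order the formyl member, the carbamoyl member, the methylcarbamoyl member and the dimethylcarbamoyl member does not hold: in rising order of the barrier in electronic energy above the separated molecules at ωB97M-V/def2-TZVP//B3LYP-D3(BJ)/def2-SVP in the gas phase: the dimethylcarbamoyl member, 14.7 kcal/mol; the carbamoyl member, 15.8 kcal/mol, and the methylcarbamoyl member, 15.9 kcal/mol, about the same; the formyl member, 17.1 kcal/mol. The four barriers span a range of 2.4 kcal/mol between the lowest and the highest value of the barrier in electronic energy above the separated molecules at ωB97M-V/def2-TZVP//B3LYP-D3(BJ)/def2-SVP in the gas phase in the series. Beside it we write a range of 2.1 kcal/mol between the lowest and the highest value of the barrier in electronic energy above the separated molecules at B3LYP-D3(BJ)/def2-SVP in the gas phase in the series.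

What about the reaction energies? In rising order of the reaction energy in electronic energy between the separate, relaxed molecules of the two sides at ωB97M-V/def2-TZVP//B3LYP-D3(BJ)/def2-SVP in the gas phase: the carbamoyl member, -49.8 kcal/mol, and the dimethylcarbamoyl member, -49.8 kcal/mol, and the methylcarbamoyl member, -49.5 kcal/mol, about the same; the formyl member, -46.2 kcal/mol.

Let us turn from the two ends of the reaction to the transition state itself. We need one convention for that: by bond order is meant the Wiberg bond order in the IAO basis, by charge the IAO charge, at B3LYP-D3(BJ)/def2-SVP. The transition state is early in all four members. We take one member at a time and keep the two new bonds side by side. C1-C5 has covered 43% of the way to its product bond order at the transition state of the dimethylcarbamoyl member, and C9-C7 has covered 26% of the way to its product bond order. C1-C5 has covered 41% of the way to its product bond order at the transition state of the carbamoyl member, and C9-C7 has covered 26% of the way to its product bond order. C1-C5 has covered 42% of the way to its product bond order at the transition state of the methylcarbamoyl member, and C9-C7 has covered 27% of the way to its product bond order. C1-C5 has covered 46% of the way to its product bond order at the transition state of the formyl member, and C9-C7 has covered 21% of the way to its product bond order. At the transition state of the formyl member, C1-C5 is further along than C9-C7.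

Now the distance itself. We stay with the bond between the two bare ends and go through the members in the order on the board. The optimised structures have C1-C5 measuring 2.09 Å at the transition state of the dimethylcarbamoyl member and C1-C5 measuring 2.13 Å at the transition state of the carbamoyl member. Next to them stand C1-C5 measuring 2.12 Å at the transition state of the methylcarbamoyl member and C1-C5 measuring 2.05 Å at the transition state of the formyl member.

Finally the charges, atom by atom, with the four members next to each other. We take C9 on the diene and C5 on the alkene partner. At the fluorine end we write down a charge of 0.17 e on C9 at the transition state of the dimethylcarbamoyl member and a charge of 0.17 e on C9 at the transition state of the carbamoyl member. Then come a charge of 0.17 e on C9 at the transition state of the methylcarbamoyl member and a charge of 0.19 e on C9 at the transition state of the formyl member. At the methylene end of the alkene partner we have a charge of -0.23 e on C5 at the transition state of the dimethylcarbamoyl member and a charge of -0.24 e on C5 at the transition state of the carbamoyl member. The board then takes a charge of -0.24 e on C5 at the transition state of the methylcarbamoyl member and a charge of -0.22 e on C5 at the transition state of the formyl member.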